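The forecaster thought of conjugation at the first look at the two structures. Read from left to right, they are `CC(=O)c1ccc(/[CH:5]=[CH:6]/[CH2:2][S@:1](C)=[O:7])cc1>>CC(=O)c1ccc([C@@H:5]([CH:6]=[CH2:2])[O:7][S:1]C)cc1`. The step drawn here, read from left to right, is a [2,3]-sigmatropic rearrangement of an allylic sulfoxide or selenoxide (the Mislow-Evans type).

On the left, C5 and C6 share the double bond, and C5 carries the benzene ring with the acetyl group para to it. C2 is a methylene joined to C6 and to S1, and S1 holds a methyl group and the oxygen O7. On the right, O7 is bonded to both C5 and S1, C5 keeps the ring, and C6 and C2 share the double bond. So C5-O7 forms and C2-S1 breaks, C5-C6 drops to a single bond, C6-C2 rises to a double bond, and S1-O7 drops to a single bond. The reacting atoms S1, O7, C5, C6 and C2 form a ring of five atoms at the transition state.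

The forecaster reasoned that the alkene on the left is conjugated with the ring and its acetyl group. The forecaster expected that conjugation to be lost on the right, with C5 a saturated benzylic carbon. The product should then be the less stable of the pair, and the step should run uphill. The forecaster argued that an uphill step has its transition state shifted toward the product. The new C5-O7 bond should therefore be fairly short at the saddle point, and C2-S1 should be stretched beyond a normal single bond. The forecaster concluded that the transition state would be late. The forecaster judged that the acetyl group makes C5 a poorer acceptor for the incoming oxygen. That effect and the lost conjugation should push the barrier above that of a plain alkyl case.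

Now the calculation. The first thing a synthetic chemist asks of a step is the height of the climb. What follows is electronic energy at ωB97M-V/def2-TZVP on geometries from B3LYP-D3(BJ)/def2-SVP in the gas phase, with each barrier counted from the reactant at its lowest located minimum, wherever nothing else is named. For the overall change, the calculation has a reaction energy of 3.5 kcal/mol in electronic energy between the reactant and the product, each at its lowest located minimum at ωB97M-V/def2-TZVP//B3LYP-D3(BJ)/def2-SVP in the gas phase. The climb itself comes out as a barrier of 26.6 kcal/mol in electronic energy above the reactant at its lowest located minimum at ωB97M-V/def2-TZVP//B3LYP-D3(BJ)/def2-SVP in the gas phase. The blind forecast of 24.0 kcal/mol for the barrier in electronic energy above the reactant at its lowest located minimum at ωB97M-V/def2-TZVP//B3LYP-D3(BJ)/def2-SVP in the gas phase was 2.6 kcal/mol too low.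

The saddle point has a single imaginary frequency of 184i cm-1. Of the stretching of the two forming and breaking bonds in the imaginary mode, C5-O7 makes up 59%. Two distances then say where this structure stands: the bond being made on the oxygen side and the bond being lost on the sulfur side. The oxygen side comes to a C5-O7 distance of 1.43 Å at the product end of the path. The optimised saddle point has a C5-O7 distance of 2.08 Å at the transition state. The forecast of 1.95 Å for C5-O7 was 0.13 Å too short, which counts as a hit.

The sulfur side begins with a C2-S1 distance of 1.89 Å at the reactant end of the path. Its partner figure is a C2-S1 distance of 2.60 Å at the transition state. The forecast of 2.35 Å for C2-S1 was 0.25 Å too short.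

The next measure needs a definition: by bond order is meant the Wiberg bond order in the IAO basis, by charge the IAO charge, at B3LYP-D3(BJ)/def2-SVP. The saddle point has C5-O7 with a bond order of 0.34 at the transition state and C2-S1 with a bond order of 0.28. The other ring bonds stand at C6-C2 with a bond order of 1.56, C5-C6 with a bond order of 1.36 and S1-O7 with a bond order of 1.16. On the sulfur, the calculation has S1 with a charge of 1.04 e at the reactant end of the path and S1 with a charge of 0.64 e at the transition state. On the oxygen, it has O7 with a charge of -0.87 e at the reactant end of the path and O7 with a charge of -0.68 e at the transition state.

Bond order also gives a way to measure progress along the path. C5-O7 has covered 35% of the way to its product bond order, while C2-S1 has covered 66% of the way to its product bond order. At the transition state, C2-S1 is further along than C5-O7. The two forming and breaking bonds have made 51% of their change in bond order on average at the transition state. As for the overall position along the path, the blind forecast that the transition state would be late does not hold: the transition state is central.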